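The bonds that have to be made and broken are read from the labelled atoms of the reaction `c1ccc([C:2](=[O:4])[SiH3:9])cc1>>c1ccc([C:2][O:4][SiH3:9])cc1`. The step drawn here, read from left to right, is a 1,2-shift of silicon from carbon to oxygen in an acylsilane.

The reactant `[O:4]=[C:2]([SiH3:9])c1ccccc1` is built around the carbonyl carbon C2. This atom has three neighbours: an unsubstituted phenyl ring, O4 through a double bond, and Si9 through a single bond. C2 carries no hydrogen atom. O4 is a terminal oxygen, bonded to C2 alone, and Si9 is the silicon of a silyl group with three hydrogen atoms beside its bond to C2. The molecule is neutral, and no atom in it bears a formal charge. In the reactant, Si9 and O4 are not bonded to each other; both are attached to C2, which stands between them. The three bonds that change all lie within this set of three atoms. Si9-O4 forms as a new bond. Si9-C2 breaks. C2-O4 drops to a single bond. The silyl group keeps its three hydrogen atoms, and the phenyl ring stays attached to C2 with its ring unchanged as drawn. The product is `[SiH3:9][O:4][C:2]c1ccccc1`, also neutral. Its new link is the silicon-oxygen bond: O4 now bears two single bonds, one to C2 and one to Si9, and Si9 has O4 as its fourth neighbour in place of C2. C2 now bears two neighbours, the phenyl ring and O4, and is drawn as a divalent carbene carbon.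

Counted from the reactant at its lowest located minimum: electronic energies, gas phase, geometries from B3LYP-D3(BJ)/def2-SVP throughout. This step's barrier is 28.4 kcal/mol at M06-2X/def2-TZVP and 28.3 kcal/mol at ωB97M-V/def2-TZVP: it moves by -0.1 kcal/mol. Among the 41 steps of its class computed alike the median move is -0.2 kcal/mol; between -0.5 kcal/mol and 0.0 kcal/mol lie eight of ten: this step lies inside that span. The class's median move, -0.2 kcal/mol, is small: what counts on a next step of this class computed alike is the allowance: the barrier at M06-2X/def2-TZVP with the median added came within 0.3 kcal/mol of the barrier at ωB97M-V/def2-TZVP in eight of ten or more of these steps. On this step itself 28.4 kcal/mol with the median added gives 28.2 kcal/mol, 0.1 kcal/mol from the 28.3 kcal/mol at ωB97M-V/def2-TZVP: within that allowance; without the median added the miss is 0.1 kcal/mol; this step is itself among the 41 steps counted.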